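How high is the barrier for this ring to change its shape? Before you answer, turn to the drawing.

`n1c2ccccc2cc(-c2[nH][c:5](nc2)[C@@H:2]2[CH2:6][O:8][CH2:7][CH2:3][N:4]2[C:1]([CH2:9]n2c3c(ccc(OC)c3)nc2C(F)(F)F)=O)c1OC`

Begin with the ring: N4, C3, C7, O8, C6 and C2 close a saturated ring that holds its nitrogen and its oxygen opposite each other. No bond forms or breaks: this is a morpholine ring passing out of its chair. Every ring atom takes part in the motion, and the labels C3-C7-O8-C6-C2-N4 walk you all the way round. Energies and coordinates were obtained with OrbMol v2, which is a neural network potential.

Now see what hangs on that ring. N4 carries the carbonyl carbon C1, which makes it an amide nitrogen. Beyond C1, the methylene C9 leads to a nitrogen of a benzimidazole, and that fused system bears a trifluoromethyl group and a methoxy group. C2, the ring carbon beside N4, is a stereocentre. It holds C5, a carbon of an imidazole whose far side bears a methoxyquinoline. Keep your eye on N4, which belongs to the ring and to the amide at once.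

Which way does C5 point on C2? The chair is the one in which C5 on C2 is axial. Where does the ring go from there? From the chair the ring goes over to a twist-boat. How deep is the ring's pucker along the way? The total pucker of the ring moves from 0.55 Å through 0.54 Å at the top of the barrier to 0.70 Å. What does N4 do meanwhile? The total of the bond angles around N4 goes from about 355° in the chair to 358° at the top of the barrier and to about 360° in the twist-boat. And the geometry about the amide bond? At the top of the barrier the departure from flat about C1-N4 comes to about 0°.

Now for the energies. Counting starts at the first minimum, with gas-phase electronic energy. The path crosses a saddle point 9.0 kcal/mol above the start. One starting conformer lies behind the barrier. The second minimum sits 5.0 kcal/mol above the first. The ring then faces 4.0 kcal/mol for the reverse step. The potential approximates ωB97M-V in def2-TZVPD. Is this the lower chair? Whether this chair is the lower of the two was not computed. What lies beyond this path? Other ways out of this chair, and the other chair, were not computed.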